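Which bonds have to be made and broken in `C[C:5](=O)[O:6][N-:8][C:1](=[O:2])[C:3]1(c2ccccc2Cl)CC1>>C[C:5](=O)[O-:6].Clc1ccccc1[C:3]1([N:8]=[C:1]=[O:2])CC1`? C3-N8 forms, while C3-C1 and N8-O6 break. C1-N8 rises to a double bond. C3 carries the chlorophenyl ring and moves from C1 to N8, and O6 leaves as part of the carboxylate ion. The formal negative charge stands on N8 in the reactant and on O6 in the product. The step drawn here, read from left to right, is a Lossen rearrangement of an O-acyl hydroxamate anion to an isocyanate and a carboxylate ion.

What has to be known now? How high is the saddle point between these two ends? And what does "the barrier" of that one saddle point mean, when it can be quoted in several kinds of energy and from more than one zero? A careful reader asks for the terms of the count ahead of any figure: unless something else is named, barriers are counted from the reactant at its lowest located minimum and given in electronic energy, in a conductor-like polarizable continuum model of water, at ωB97M-V/def2-TZVP//B3LYP-D3(BJ)/ma-def2-SVP (with p functions on hydrogen); the geometries were optimised in that medium too.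

The bare electronic energy comes first, and for it the calculation finds a barrier of 34.1 kcal/mol in electronic energy above the reactant at its lowest located minimum at ωB97M-V/def2-TZVP//B3LYP-D3(BJ)/ma-def2-SVP (with p functions on hydrogen) in a conductor-like polarizable continuum model of water. But does a molecule ever rest at the bottom of its potential curve? Zero-point energy is the vibrational energy that a molecule retains even in its lowest vibrational state. Once that term enters, the saddle point carries a barrier of 31.2 kcal/mol in electronic energy with zero-point energy above the reactant at its lowest located minimum at ωB97M-V/def2-TZVP//B3LYP-D3(BJ)/ma-def2-SVP (with p functions on hydrogen) in a conductor-like polarizable continuum model of water. The same question has an answer at a second level of theory. At B3LYP-D3(BJ)/ma-def2-SVP (with p functions on hydrogen) in a conductor-like polarizable continuum model of water, electronic energy with zero-point energy in place of electronic energy lowers the barrier, counted from the reactant at its lowest located minimum, by 2.9 kcal/mol.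

What does the count become in enthalpy? Here the saddle point stands with a barrier of 31.8 kcal/mol in enthalpy above the reactant at its lowest located minimum at ωB97M-V/def2-TZVP//B3LYP-D3(BJ)/ma-def2-SVP (with p functions on hydrogen) in a conductor-like polarizable continuum model of water. Free energy is the next question, taken with plain harmonic vibrations, and the count comes to a barrier of 30.1 kcal/mol in free energy (harmonic, 1 atm) above the reactant at its lowest located minimum at ωB97M-V/def2-TZVP//B3LYP-D3(BJ)/ma-def2-SVP (with p functions on hydrogen) in a conductor-like polarizable continuum model of water. How much hangs on the treatment of the low modes? Treated after Grimme, they leave a barrier of 30.4 kcal/mol in free energy (low modes after Grimme, 1 atm) above the reactant at its lowest located minimum at ωB97M-V/def2-TZVP//B3LYP-D3(BJ)/ma-def2-SVP (with p functions on hydrogen) in a conductor-like polarizable continuum model of water. The second level of theory has its own answer for that kind of energy. At B3LYP-D3(BJ)/ma-def2-SVP (with p functions on hydrogen) in a conductor-like polarizable continuum model of water, free energy (low modes after Grimme, 1 atm) in place of electronic energy lowers the barrier, counted from the reactant at its lowest located minimum, by 3.7 kcal/mol.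

And the standard state? The harmonic count, taken at the other standard state, has a barrier of 30.1 kcal/mol in free energy (harmonic, 1 M) above the reactant at its lowest located minimum at ωB97M-V/def2-TZVP//B3LYP-D3(BJ)/ma-def2-SVP (with p functions on hydrogen) in a conductor-like polarizable continuum model of water. The Grimme count, taken there too, has a barrier of 30.4 kcal/mol in free energy (low modes after Grimme, 1 M) above the reactant at its lowest located minimum at ωB97M-V/def2-TZVP//B3LYP-D3(BJ)/ma-def2-SVP (with p functions on hydrogen) in a conductor-like polarizable continuum model of water.

From where is the climb counted? The figures so far share the zero named at the outset. The minimum at the reactant end of the path is a second starting point, and from it the calculation has a barrier of 32.4 kcal/mol in electronic energy above the minimum at the reactant end of the path at ωB97M-V/def2-TZVP//B3LYP-D3(BJ)/ma-def2-SVP (with p functions on hydrogen) in a conductor-like polarizable continuum model of water.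

Where does the step lead? The step ends with a -28.1 kcal/mol reaction energy in electronic energy between the minima at the two ends of the path at ωB97M-V/def2-TZVP//B3LYP-D3(BJ)/ma-def2-SVP (with p functions on hydrogen) in a conductor-like polarizable continuum model of water. The path also shows a -34.0 kcal/mol reaction energy in electronic energy between the minima at the two ends of the path at B3LYP-D3(BJ)/ma-def2-SVP (with p functions on hydrogen) in a conductor-like polarizable continuum model of water.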